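Student: What happens along the path of this reaction, from the two molecules on the left to the ring on the right: `C[N+:8](=[CH2:6])[CH2-:5].COC(=O)C[C:2]#[C:1]C>>COC(=O)C[C:2]1=[C:1](C)[CH2:6][N:8](C)[CH2:5]1`?

Tutor: Let us start with the bonds, because everything else hangs on them. C6-C1 and C5-C2 are the two that have to be made, and each is a new bond between two carbons. Nothing is drawn as coming apart completely, yet the drawing changes elsewhere as well. C6-N8 is a double bond on the left, and on the right C6-N8 drops to a single bond. C1-C2 is drawn triple in `CC#CCC(=O)OC` and double in `COC(=O)C[C:2]1=[C:1](C)[CH2:6][N:8](C)[CH2:5]1`. N8-C5 is drawn single on both sides.

Now take the left side atom by atom. In `[CH2:6]=[N+:8]([CH2-:5])C`, N8 carries a methyl group and the positive charge, C6 is a methylene end, and C5 is a second methylene end that carries the negative charge. In `C[C:1]#[C:2]CC(=O)OC`, C1 carries a methyl group, and C2 carries the methylene that leads to the ester group. The drawn product has a ring of five atoms: C2, C1, C6, N8 and C5.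

As drawn, from left to right, this step is a 1,3-dipolar cycloaddition of an azomethine ylide to an alkyne.

What the drawing leaves open is the path between the two sides: where its transition state lies, how far each new bond has come there, and in what order C6-C1 and C5-C2 change. We need two conventions for the numbers. Throughout, the level is B3LYP-D3(BJ)/def2-SVP in the gas phase and the energies are given in electronic energy, unless something else is named; a barrier is counted from the complex of the two partners. Also, the bond orders are of Wiberg's kind, in the IAO basis.

So, where does the transition state lie? The transition state lies at 27% of the stretch of the path in which the bonds change. The climb to it comes out as a barrier of 5.0 kcal/mol above the complex of the two partners, in electronic energy at B3LYP-D3(BJ)/def2-SVP in the gas phase. Beside it stands a barrier of 6.0 kcal/mol above the complex of the two partners, in electronic energy at ωB97M-V/def2-TZVP//B3LYP-D3(BJ)/def2-SVP in the gas phase.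

Look at the gaps C6-C1 and C5-C2 at this saddle point: 27% into the stretch of the path in which the bonds change, the electronic energy at B3LYP-D3(BJ)/def2-SVP in the gas phase stands at 5.0 kcal/mol above the complex of the two partners; C6-C1 is 2.48 Å long (bond order 0.21), C5-C2 is 2.52 Å long (0.20). How far have C6-C1 and C5-C2 come there? Early or late is judged here by the bond orders: on average the two forming bonds have come 20% of their way at the transition state (early under 40%, late over 60%), which makes it early; the place on the way, in per cent of the stretch, is a second measure. And which of the two new bonds has come further? At the transition state, C6-C1 and C5-C2 are about equally far along.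

Do C6-C1 and C5-C2 change together or one after the other? Along the path C6-C1 and C5-C2 change together. For the path as a whole, along the path the bonds change in one stage.

Turn once again to C6-C1 and C5-C2: 76% into the stretch of the path in which the bonds change, the electronic energy at B3LYP-D3(BJ)/def2-SVP in the gas phase stands at 33.1 kcal/mol below the complex of the two partners; C6-C1 is 1.83 Å long (bond order 0.83), C5-C2 is 1.89 Å long (0.81). At 76% of that stretch the path is not yet at its end: the energy there lies 44.6 kcal/mol above the minimum at the product end of the path. The calculation finds a -77.7 kcal/mol reaction energy between the minima at the two ends of the path, in electronic energy at B3LYP-D3(BJ)/def2-SVP in the gas phase.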